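`c1c(cccc1)[C:6]1=[C:5]([C@@H](c2ccc(OC)cc2)N/C(=N\[H])N1)[CH2:7].C(=O)(OC)[CH:9]=[CH2:2]`

How high is the barrier for this step, and how far apart are C7 and C2 at the transition state: `c1c(cccc1)[C:6]1=[C:5]([C@@H](c2ccc(OC)cc2)N/C(=N\[H])N1)[CH2:7].C(=O)(OC)[CH:9]=[CH2:2]>>c1ccc(cc1)[C:6]1=[C:5]([C@H](N/C(=N\[H])N1)c1ccc(OC)cc1)[CH2:7][CH2:2][CH:9]C(OC)=O`?

Let us work through it the way a forecaster did. The forecaster had the structures, the changing bonds and the question in front of it; it had no number from the calculation. Look at what those structures offer. In the substrate `[CH2:7][C:5]1=[C:6](c2ccccc2)N/C(=N/[H])N[C@@H]1c1ccc(cc1)OC`, the methylene carbon C7 sits on C5, and C5 is joined to C6, which carries a phenyl ring. In the methyl acrylate `[CH:9](=[CH2:2])C(OC)=O`, C2 is the terminal carbon and C9 carries the ester group. Between the two molecules one new bond forms, C7-C2, and C2-C9 becomes a single bond. As drawn, the step is an attack of a carbon radical on an alkene with an acceptor group.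

Now follow the forecaster's thinking. The forecaster reasoned that C7 carried the unpaired electron. It reasoned that the radical was allylic through C5 and C6 and that the spin spread into the phenyl ring and onto the ring nitrogen. It judged the radical to be well stabilized and electron rich. It expected that stabilization to cost reactivity. It expected the addition to trade the allylic delocalization for an ester-stabilized radical at C9. The forecaster argued that polar charge transfer to the acrylate would offset part of that penalty. It assumed that some dispersion contact would be lost. It expected the tightening of the two partners to add a moderate entropy penalty. The forecaster reasoned that the stabilized radical and the modest driving force pointed to a middling separation of C7 and C2.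

Now we can turn to the energies: barriers start from the partners' complex, in gas-phase free energy (low modes after Grimme, 1 atm and 298 K). A neural network potential named OrbMol v2 provided both energies and geometries.

The step comes with a barrier of 15.3 kcal/mol. The blind forecast of 14.0 kcal/mol for the barrier lies 1.3 kcal/mol under the calculated value. The energy balance of the step is a reaction energy of -5.5 kcal/mol between the path's two minima. Only one starting arrangement and conformer of the partners was followed.

Next, the geometry, one bond at a time. In the acrylate unit the computation returns a C2-C9 length of 1.32 Å at the start of the path, C2-C9 measuring 1.37 Å in the transition structure and C2-C9 measuring 1.48 Å in the path's last minimum. The link between the ring and the methylene carbon shows C5-C7 at 1.37 Å at the path's start, C5-C7 measuring 1.42 Å at the saddle and C5-C7 measuring 1.50 Å at the path's end. The ring bond next to it shows C6-C5 at 1.40 Å in the path's first minimum, C6-C5 measuring 1.36 Å at the transition state and C6-C5 measuring 1.33 Å in the path's last minimum.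

That brings us back to your second question. The new bond comes out with C7-C2 of length 1.55 Å at the path's product end and C7-C2 measuring 2.16 Å at the transition state. The guess of 2.27 Å for C7-C2 is 0.11 Å longer than the calculated value. The potential approximates ωB97M-V in def2-TZVPD.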